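Which bonds have to be made and broken in `Cl[C:9]#[CH:3].C1CO[BH:2]O1>>Cl/[CH:9]=[CH:3]/[B:2]1OCCO1`? The step drawn here, read from left to right, is a hydroboration of an alkyne by a free monomeric borane, boron and hydrogen adding to one side over four centres. You make C3-B2 and C9-H2, and you break B2-H2. What do you have on the left? One molecule is chloroethyne: C9 carries the chlorine, C3 carries a hydrogen, and C3-C9 is a triple bond. The other is the borane, a five-membered ring of boron, two oxygens and two methylene carbons, in which B2 is bonded to both oxygens and to H2. And on the right? You have one molecule, an alkene, with C3-C9 drawn as a double bond. Where has H2 gone? It passes from B2 to C9, which now carries the chlorine and the former H2. C3 now carries B2 with its ring. As drawn, the chlorine and the boron stand trans across the double bond.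

The two levels differ in how the energy is computed, not in the structures: the geometries are those of B3LYP-D3(BJ)/def2-SVP; electronic energies in the gas phase are used throughout; by reaction energy is meant the difference between the separate, relaxed molecules of the two sides. From M06-2X/def2-TZVP to ωB97M-V/def2-TZVP this step's reaction energy goes from -56.9 kcal/mol to -59.1 kcal/mol, a shift of -2.2 kcal/mol. Over 104 counted steps of this class, the same change of level shifts the reaction energy by -1.9 kcal/mol in the median, by -2.3 kcal/mol to -1.4 kcal/mol in eight of ten; this step, one of those counted, lies inside that span. Given a further step of the class, the reaction energy at ωB97M-V/def2-TZVP is estimated as the one at M06-2X/def2-TZVP less 1.9 kcal/mol, usually to within 0.5 kcal/mol, as far as that span reaches from the median; it is the shift's spread that the margin measures: how near either level comes to the true value is another matter. Applied to this step, the rule turns -56.9 kcal/mol into -58.8 kcal/mol (less 1.9 kcal/mol); the calculation at ωB97M-V/def2-TZVP has -59.1 kcal/mol; the difference, 0.3 kcal/mol, is inside the margin.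

How often such an estimate holds was counted on some computed cases of the class; for further cases it may hold less often.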